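The ring of atoms in which the bonds change is the thing to find in `Br/[CH:4]=[CH:5]/[O:8][CH2:7][CH:3]=[CH2:9]>>Br[C@H:4]([CH2:9][CH:3]=[CH2:7])[CH:5]=[O:8]`: at the saddle point C4, C5, O8, C7, C3 and C9 form a ring of six atoms, in a boat. The starting material itself is an open chain, an allyl vinyl ether with a bromine on the vinyl end, so this is a Claisen rearrangement.

Walk along the chain as drawn. C4 carries the bromine and one hydrogen, and a double bond joins it to C5. The bromine and O8 are drawn trans across that double bond. C5 carries O8, the ether oxygen. O8 is joined to C7, a methylene group, and C7 is joined to C3. A second double bond joins C3 to C9, the methylene end of the allyl group. So C4 and C9 are the two ends of the chain, and these are the carbons that meet.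

C4-C9 is the new bond. O8-C7 breaks, and with it the allyl group leaves the oxygen. C5-O8 rises to a double bond, which makes the ether oxygen a carbonyl oxygen. C4-C5 drops to a single bond. In the allyl part the double bond changes place: C7-C3 rises to a double bond and C3-C9 drops to a single bond. All of this happens in the same step.

The product is an aldehyde, with C5 as its carbonyl carbon and the hydrogen on C5 as the aldehyde hydrogen. C4 now bears four different groups: bromine, hydrogen, the aldehyde carbon C5 and the methylene C9. That makes C4 a stereocentre, drawn here as one configuration. The allyl group is attached through C9 now, and C7 has become its terminal methylene.

No structure was relaxed in a solvent: each number there rests on single points at the gas-phase geometries and is set against the gas phase; energies are electronic, at B3LYP-D3(BJ)/def2-SVP, the barrier counted from the minimum at the reactant end of the path; 0.5 kcal/mol or less counts as about the same. The calculation gives this rearrangement a barrier of 29.2 kcal/mol in the gas phase. In acetonitrile the conductor-like model lowers the barrier by 1.1 kcal/mol and SMD lowers it by 1.1 kcal/mol. In toluene the conductor-like model lowers the barrier by 0.5 kcal/mol and SMD lowers it by 0.7 kcal/mol: the first counts as about the same as in the gas phase. The bromine stays on C4 from start to end of the step. Of the two solvents in the conductor-like model, acetonitrile gives the lower barrier, by 0.6 kcal/mol. Charges are IAO charges. The labelled atoms are C4, C5, O8, C7, C3 and C9, the run from the bromine-bearing carbon through the ether oxygen to the methylene end of the allyl group, and at them C4-C9 forms, O8-C7 breaks, C5-O8 and C7-C3 rise to double bonds, and C4-C5 and C3-C9 drop to single bonds. Signs aside, the labelled atoms bear 0.19 e more charge at the transition state than at the reactant end of the path. Take 100 steps computed alike whose labelled atoms bear over 0.10 e more charge, signs aside, at the transition state: acetonitrile in the conductor-like model lowers the barrier in 64 of them, leaves it about the same in 20 and raises it in 16; this step is among the 64 with the lower barrier; in SMD acetonitrile lowers this step's barrier.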